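The amine borane `C1CC1[NH2+:3][BH3-:5]` bears a cyclopropyl group on N3, which also holds H3 and carries the formal positive charge. The neighbouring B5 carries the formal negative charge and, among its hydrogens, H5. In `CC(C)(Br)[CH:6]=[O:1]`, the carbonyl carbon C6 bears one hydrogen and stands next to a carbon with two methyl groups and a bromine; O1 is the carbonyl oxygen. On the other side of the arrow stand `C1CC1[NH:3][BH2:5]` and `CC(C)(Br)[CH2:6][OH:1]`. As drawn, from left to right, this step is a transfer of two hydrogens from an amine borane to a carbonyl group.

As drawn, H3 passes from N3 to O1 and H5 passes from B5 to C6. H3-O1 and H5-C6 form, H3-N3 and B5-H5 break, and C6-O1 drops to a single bond. B5 and N3 stay bonded, now without formal charges. C6 ends with two hydrogens, and O1 ends as an alcohol oxygen. The carbon with the bromine and the cyclopropyl group take part in none of these changes as drawn. The drawing leaves open where the transition state lies on the path, how high it stands and how the bonds keep pace with one another.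

Unless the sentence names something else, read every energy as electronic energy at B3LYP-D3(BJ)/def2-SVP in the gas phase and every barrier as measured from the complex of the two partners. By bond order is meant the Wiberg bond order in the IAO basis. Where on the path does the transition state lie? The transition state is reached at 47% of the stretch of the path in which the bonds change. How high does it stand? The calculation gives a barrier of 5.6 kcal/mol in electronic energy above the complex of the two partners at B3LYP-D3(BJ)/def2-SVP in the gas phase. Beside it stands a barrier of 9.1 kcal/mol in electronic energy above the complex of the two partners at ωB97M-V/def2-TZVP//B3LYP-D3(BJ)/def2-SVP in the gas phase. How far have the four bonds come at the transition state? The four forming and breaking bonds have made 32% of their change in bond order at the transition state, on average: by that measure (under 40% early, over 60% late) it is early; where it lies on the way, in per cent of the stretch, is another measure. And how do the two bonds at each hydrogen compare there? B5-H5 and H5-C6 are about equally far along at the transition state, and H3-O1 and H3-N3 are about equally far along at the transition state.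

The atoms to watch along the way are H3 and H5. 50% of the way along the stretch of the path in which the bonds change, the electronic energy at B3LYP-D3(BJ)/def2-SVP in the gas phase lies 5.4 kcal/mol above the complex of the two partners; H3-O1 measures 1.42 Å (bond order 0.26), H5-C6 measures 1.33 Å (0.48), H3-N3 measures 1.13 Å (0.63), B5-H5 measures 1.40 Å (0.46). Do H3-O1 and H3-N3 change together or one after the other? Along the path H3-O1 and H3-N3 change together. At what point have H3-O1 and H3-N3 each made half of their change? H3-O1 has made half of its change by 57% of the stretch of the path in which the bonds change, and H3-N3 has made half of its change by 58% of that stretch. H3 and H5 stay the atoms to watch. 99% of the way along the stretch of the path in which the bonds change, the electronic energy at B3LYP-D3(BJ)/def2-SVP in the gas phase lies 15.5 kcal/mol below the complex of the two partners; H3-O1 measures 0.98 Å (bond order 0.79), H5-C6 measures 1.11 Å (0.88), H3-N3 measures 1.89 Å (0.08), B5-H5 measures 1.92 Å (0.06). From the point at 99% of that stretch the energy has 7.9 kcal/mol yet to fall to the minimum at the product end of the path. The step comes with a -23.4 kcal/mol reaction energy in electronic energy between the minima at the two ends of the path at B3LYP-D3(BJ)/def2-SVP in the gas phase.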